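`C[C@H:6]1[CH2:7][C:5](C(F)F)=[N:2]1`

A difluoromethyl group sits on C5 and a methyl group on C6 in the reaction `C[C@H:6]1[CH2:7][C:5](C(F)F)=[N:2]1>>C/[CH:6]=[N:2]\[C:5](C(F)F)=[CH2:7]`. As drawn, from left to right, this step is a four-electron ring opening of a 1-azetine. The reactant, `C[C@H:6]1[CH2:7][C:5](C(F)F)=[N:2]1`, is a neutral ring of four atoms, which run N2, C5, C7, C6 around the ring and back to N2. The ring holds one double bond, the carbon-nitrogen bond N2-C5. C5 carries no hydrogen: its three neighbours are N2, C7 and the carbon of the difluoromethyl group, and that carbon bears two fluorine atoms and one hydrogen. C7 is a methylene carbon with two hydrogens and no other substituent. C6 bears the methyl group and one hydrogen, and it is the one stereocentre of the ring, drawn with a defined configuration. N2 bears neither hydrogen nor substituent; its two neighbours are C5 and C6.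

The bond that breaks is C7-C6, which joins the methylene carbon to the methyl-bearing carbon, and with it the ring opens. No new sigma link appears anywhere: the four atoms remain joined in a chain. C5-N2 drops to a single bond, C7-C5 rises to a double bond and N2-C6 rises to a double bond. No bond of the methyl group or of the difluoromethyl group changes. The product, `[CH2:7]=[C:5](/[N:2]=[CH:6]\C)C(F)F`, is open-chained, with a terminal methylene carbon C7 doubly bonded to C5 and a new double bond from N2 to C6, drawn with a defined configuration; C6 now bears the methyl group and one hydrogen and is no longer a stereocentre. Counted from the reactant at its lowest located minimum: electronic energies, gas phase, geometries from B3LYP-D3(BJ)/def2-SVP throughout. -0.7 kcal/mol: by so much this step's barrier moves from B3LYP/def2-SVP, 38.5 kcal/mol, to B3LYP-D3(BJ)/def2-SVP, 37.8 kcal/mol. For that change the class's median is -0.3 kcal/mol over 328 steps computed alike; eight of ten lie between -1.3 kcal/mol and +0.3 kcal/mol; this step lies inside that span. The class's median move, -0.3 kcal/mol, is small: what counts on a next step of this class computed alike is the allowance: the barrier at B3LYP/def2-SVP with the median added came within 1.0 kcal/mol of the barrier at B3LYP-D3(BJ)/def2-SVP in eight of ten or more of these steps. Held against this step: the sum, 38.2 kcal/mol, lies 0.4 kcal/mol from the barrier at B3LYP-D3(BJ)/def2-SVP, 37.8 kcal/mol: inside the allowance.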